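Read the step as drawn for the groups on and next to its reacting atoms: `C/[N+:5]([CH2-:6])=[CH:2]\C#N.Br[C:7]#[CH:4]>>C[N:5]1[CH2:6][C:7](Br)=[CH:4][C@@H:2]1C#N`.

The step drawn here, read from left to right, is a 1,3-dipolar cycloaddition of an azomethine ylide to an alkyne.

What does the ylide carry? In `C/[N+:5]([CH2-:6])=[CH:2]\C#N` the three atoms C6, N5 and C2 form a chain. C6 is a methylene end with a formal negative charge. N5 carries the formal positive charge and a methyl group, and it is joined to C6 by a single bond and to C2 by a double bond. C2 carries one hydrogen atom and a cyano group. The two formal charges sit on neighbouring atoms, and the molecule as a whole is neutral.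

What does the alkyne carry? In `Br[C:7]#[CH:4]` the triple bond C4-C7 joins two carbon atoms. C7 carries a bromine atom and C4 a hydrogen atom.

Which atoms meet? The two ends of the ylide, C2 and C6, each take one alkyne carbon. C2-C4 forms between the carbon with the cyano group and the alkyne carbon with the hydrogen atom. C6-C7 forms between the methylene end and the alkyne carbon with the bromine atom.

What is new in the product? `C[N:5]1[CH2:6][C:7](Br)=[CH:4][C@@H:2]1C#N` holds a ring of five atoms, closed by those two new bonds. C4-C7 is a double bond in this ring, with the bromine atom on C7 and a hydrogen atom on C4. N5 bears its methyl group and has lost its formal charge, and the double bond to nitrogen at C2 is gone. C2 is now a stereocentre, bearing its hydrogen atom and the cyano group.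

Geometries from B3LYP-D3(BJ)/def2-SVP; on them electronic energies in the gas phase, barriers from the complex of the two partners. The barriers here count from the complex to which the two molecules first bind: at B3LYP-D3(BJ)/def2-SVP it lies 6.2 kcal/mol below them, and from them the barrier would read -1.0 kcal/mol, a negative number. The depth of the complex is no sharp number here: in a double-zeta basis close partners borrow each other's basis functions, and that lowers both the complex and the transition state by a few kcal/mol against the separated molecules.

From B3LYP-D3(BJ)/def2-SVP to ωB97M-V/def2-TZVP this step's barrier goes from 5.2 kcal/mol to 6.5 kcal/mol: by +1.3 kcal/mol. Eight of ten of the 137 steps of its class computed alike show a move between 0.0 kcal/mol and +1.7 kcal/mol, with a median of +1.1 kcal/mol: this step lies inside that span. In eight of ten or more of these steps the class's median, added to the barrier at B3LYP-D3(BJ)/def2-SVP, gave the barrier at ωB97M-V/def2-TZVP to within 1.1 kcal/mol: on a next step of the class computed alike allow for that much. For this step too the sum came within the allowance: 6.3 kcal/mol, 0.2 kcal/mol from its barrier at ωB97M-V/def2-TZVP; without the median added the miss is 1.3 kcal/mol; this step is one of the 137 steps counted.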